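What can I read off this step from its structures, and how far can I carry its numbers to a further step of the same class?

Start with the groups that sit on the reacting atoms in `C[N-:8][N+:7]#[C:1]c1ccc([N+](=O)[O-])cc1.[CH2:5]=[O:9]>>C[N:8]1[N:7]=[C:1](c2ccc([N+](=O)[O-])cc2)[O:9][CH2:5]1`.

As drawn, from left to right, this step is a 1,3-dipolar cycloaddition of a nitrile imine to a carbonyl group.

Take the left side atom by atom, beginning with the open chain of N8, N7 and C1. N8 carries a methyl group and a formal negative charge. N7 has no substituent, bears a formal positive charge, and is joined by a triple bond to C1. C1 carries a phenyl ring, and that ring has a nitro group at the position opposite its link to C1. The partner molecule is formaldehyde: C5 bears two hydrogens and a double bond to O9, and neither atom carries any further group.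

On the right stands one molecule in place of those two. Two bonds are new, C1-O9 and N8-C5. No pair of labelled atoms loses its connection outright, though C1-N7, triple on the left, is drawn double on the right, and O9-C5 drops to a single bond. The formal charges on N8 and N7 are gone from the drawing. The new bonds close a five-membered ring that runs from C1 through O9, C5, N8 and N7 back to C1. C5 is now a methylene group between O9 and N8, while C1 has O9 as a neighbour beside its aryl group and N7.

Electronic energies in the gas phase are used throughout; a reaction energy is the difference between the separate, relaxed molecules of the two sides; one set of geometries, optimised at B3LYP-D3(BJ)/def2-SVP, serves both levels.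

For this step the calculation gives a reaction energy of -55.0 kcal/mol at B3LYP/def2-SVP and of -59.7 kcal/mol at B3LYP-D3(BJ)/def2-SVP: a shift of -4.7 kcal/mol.

For this class (67 counted steps), the same change of level shifts the reaction energy by -6.0 kcal/mol in the median, by -8.0 kcal/mol to -4.3 kcal/mol in eight of ten; this step, one of those counted, lies inside that span.

On a further step of the class, its reaction energy at B3LYP/def2-SVP less 6.0 kcal/mol stands for the one at B3LYP-D3(BJ)/def2-SVP; 2.0 kcal/mol is the margin, as far as that span reaches from the median; it is the shift's spread that the margin measures: how near either level comes to the true value is another matter.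

This step by the rule: -55.0 kcal/mol less 6.0 kcal/mol comes to -61.0 kcal/mol, where B3LYP-D3(BJ)/def2-SVP gives -59.7 kcal/mol, 1.3 kcal/mol away, inside the margin.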